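`N#CC[C:8]#[N+:9][S-:3].C/[N:6]=[CH:1]/CCC#N`

One group differs, and it sits on C8. In `N#CC[C:8]#[N+:9][S-:3]` C8 carries a cyanomethyl group; in `[CH:8]#[N+:9][S-:3]` it carries a hydrogen. Nothing else changes. The partner in both members is `C/[N:6]=[CH:1]/CCC#N`.

I draw the cyanomethyl member out: `N#CC[C:8]#[N+:9][S-:3].C/[N:6]=[CH:1]/CCC#N>>C[N:6]1[C:8](CC#N)=[N:9][S:3][C@@H:1]1CCC#N`. C8-N6 forms. S3-C1 forms in the same step. N6-C1 drops to a single bond, and C8-N9 drops from a triple to a double bond. The product `CN1C(CC#N)=NS[C@@H]1CCC#N` has a five-membered ring. The hydrogen member closes its ring in the same way and gives `CN1C=NS[C@@H]1CCC#N`.

Now I place the change. C8 is itself a reacting atom: it takes on the new bond to N6. So the varied group stands directly on an atom that gains a bond. The second new bond, S3-C1, has its sulfur end joined to C8 through N9.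

I have three questions. What does this group do to the barrier? What charge sits on C8 and on S3 at the transition state? Where does each step end?

I start with the barrier and fix my terms: unless something else is named, an energy here is an electronic energy at ωB97M-V/def2-TZVP on geometries from B3LYP-D3(BJ)/def2-SVP in the gas phase and a barrier is counted from the separated molecules. In the calculation, from the hydrogen member to the cyanomethyl member the barrier in electronic energy above the separated molecules at ωB97M-V/def2-TZVP//B3LYP-D3(BJ)/def2-SVP in the gas phase goes down by 6.8 kcal/mol, from 4.5 kcal/mol to -2.3 kcal/mol. I write that down and move on.

Next comes the transition state of each member. Bond orders are Wiberg bond orders in the IAO basis and charges are IAO charges, at B3LYP-D3(BJ)/def2-SVP. The transition state is early in both members.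

The group stands on C8. I ask about C8-N6 now. What charge does its carbon end carry? The charge on C8 at the transition state of the cyanomethyl member, 0.16 e, is more positive than that at the transition state of the hydrogen member, -0.01 e.

Then I turn to S3-C1, at its sulfur end. The optimised structures have -0.10 e on S3 at the transition state of the cyanomethyl member, beside -0.08 e on S3 at the transition state of the hydrogen member.

How far have the two forming bonds come in each member, and how evenly? The two members are about the same in the mean share of their change in bond order that the two forming bonds have made, the charge on N6, the charge on C1 and the synchronicity, all at the transition state.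

Where does each step end? Both stop at the ring, and by the calculation the reaction energy in electronic energy between the separate, relaxed molecules of the two sides at ωB97M-V/def2-TZVP//B3LYP-D3(BJ)/def2-SVP in the gas phase for the cyanomethyl member, -53.9 kcal/mol, is lower than that for the hydrogen member, -51.1 kcal/mol.

I close with a second pair of barriers from the calculation: the barrier in electronic energy above the separated molecules at B3LYP-D3(BJ)/def2-SVP in the gas phase for the hydrogen member, 0.9 kcal/mol, is higher than that for the cyanomethyl member, -6.8 kcal/mol.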